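`Cl[C:6]#[N+:7][O-:1].C[C:3](C)=[CH:5]C=O`

A chlorine atom sits on C6 of `Cl[C:6]#[N+:7][O-:1]`, the carbon at one end of a chain of three atoms: C6 is joined by a triple bond to N7, which bears a formal positive charge, and N7 is joined by a single bond to O1, which bears a formal negative charge. In `C[C:3](C)=[CH:5]C=O`, C3 carries two methyl groups, C5 carries one hydrogen and a formyl group, and a double bond joins C3 to C5. The reaction as drawn is `Cl[C:6]#[N+:7][O-:1].C[C:3](C)=[CH:5]C=O>>C[C:3]1(C)[O:1][N:7]=[C:6](Cl)[C@@H:5]1C=O`.

Which atoms meet? The ends of the chain are C6 and O1, and the ends of the double bond are C3 and C5. In the drawn product O1 stands on C3, the carbon with the two methyl groups, and C6 stands on C5, the carbon with the formyl group. Two bonds form: C6-C5 and O1-C3.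

What happens to the bonds already there? C6-N7 drops to a double bond. C5-C3 drops to a single bond. The chlorine stays on C6, the formyl group stays on C5 and both methyl groups stay on C3. No atom of the drawn product bears a formal charge.

What does the product look like? The chain and the two carbons of the old double bond close into one ring: C3, O1, N7, C6 and C5 make a ring of five atoms, with a double bond between N7 and C6. C5 now carries four different groups and is a stereocentre as drawn.

What shape does the saddle point take? There the reacting atoms form a ring of five atoms, and the formyl group is s-trans to the reacting C5-C3 double bond. C6-C5 and O1-C3 both form in the same step.

Each number in a solvent rests on single points at the gas-phase geometries, in electronic energy at B3LYP-D3(BJ)/def2-SVP, and is set against the gas phase; the barrier is counted from the complex of the two partners; up to 0.5 kcal/mol counts as about the same.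

For this step the calculation gives a barrier of 11.0 kcal/mol in the gas phase.

For acetonitrile, the conductor-like model raises the barrier by 0.2 kcal/mol; SMD lowers it by 0.5 kcal/mol: both count as about the same as in the gas phase.

For toluene, the conductor-like model raises the barrier by 0.1 kcal/mol; SMD lowers it by 0.2 kcal/mol: both count as about the same as in the gas phase.

Acetonitrile and toluene leave the barrier 0.1 kcal/mol apart, which counts as about the same, both in the conductor-like model.

Charges are IAO charges.

The labelled atoms are O1, N7 and C6 of the chlorinated molecule and C3 and C5 of the other molecule: C6-C5 and O1-C3 form, C6-N7 drops to a double bond and C5-C3 drops to a single bond.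

At the transition state the labelled atoms bear 0.20 e less charge, signs aside, than at the reactant end of the path.

In every 100 of the 7,221 steps computed alike whose labelled atoms bear over 0.10 e less charge, signs aside, at the transition state, acetonitrile in the conductor-like model lowers the barrier in 31, raises it in 32 and leaves it about the same in 37: this step belongs to the 37 with about the same barrier; in SMD acetonitrile leaves this step's barrier about the same.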